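`Cl[Si:9]Cl.C[SiH:6](C)c1cccc(F)c1`

I read the groups first. Si9 carries two chlorines and nothing else. Si6 carries two methyl groups, a phenyl ring with fluorine meta to silicon, and H6. Here is the drawing: `Cl[Si:9]Cl.C[SiH:6](C)c1cccc(F)c1>>C[Si:6](C)(c1cccc(F)c1)[SiH:9](Cl)Cl`. Two bonds form, Si9-Si6 and Si9-H6. One bond breaks, Si6-H6. In the product Si9 has four neighbours: two chlorines, Si6 and the former H6. Si6 also has four, with Si9 in the place of H6. As drawn, from left to right, this step is an insertion of a silylene into the Si-H bond of a hydrosilane.

Now I ask what I am after. How high is the barrier? Is that one number, or does it depend on the kind of energy I choose? What happens to it when I change the level, and when I put a solvent around the molecules?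

I need a convention before any energy. What follows is electronic energy at ωB97M-V/def2-TZVP on geometries from B3LYP-D3(BJ)/def2-SVP in the gas phase, with each barrier counted from the separated molecules, wherever nothing else is named. I start with a barrier of 12.7 kcal/mol at ωB97M-V/def2-TZVP//B3LYP-D3(BJ)/def2-SVP in the gas phase, in electronic energy, above the separated molecules.

I walk through the kinds of energy, one at a time. Zero-point energy is the first addition. The calculation places a barrier of 13.1 kcal/mol at ωB97M-V/def2-TZVP//B3LYP-D3(BJ)/def2-SVP in the gas phase, in electronic energy with zero-point energy, above the separated molecules. The barrier, counted from the separated molecules, moves by 0.4 kcal/mol when electronic energy with zero-point energy takes the place of electronic energy at B3LYP-D3(BJ)/def2-SVP in the gas phase: the two values count as about the same.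

The enthalpy of activation is the difference in enthalpy between the transition state and the separated reactants. I write down a barrier of 12.8 kcal/mol at ωB97M-V/def2-TZVP//B3LYP-D3(BJ)/def2-SVP in the gas phase, in enthalpy, above the separated molecules. The barrier, counted from the separated molecules, moves by 0.1 kcal/mol when enthalpy takes the place of electronic energy at B3LYP-D3(BJ)/def2-SVP in the gas phase: the two values count as about the same.

Free energy comes after that, with harmonic modes first. I get a barrier of 25.2 kcal/mol at ωB97M-V/def2-TZVP//B3LYP-D3(BJ)/def2-SVP in the gas phase, in free energy (harmonic, 1 atm), above the separated molecules. The barrier, counted from the separated molecules, rises by 12.5 kcal/mol when free energy (harmonic, 1 atm) takes the place of electronic energy at B3LYP-D3(BJ)/def2-SVP in the gas phase. Now I treat the low modes, and I arrive at a barrier of 26.3 kcal/mol at ωB97M-V/def2-TZVP//B3LYP-D3(BJ)/def2-SVP in the gas phase, in free energy (low modes after Grimme, 1 atm), above the separated molecules. The barrier, counted from the separated molecules, rises by 13.6 kcal/mol when free energy (low modes after Grimme, 1 atm) takes the place of electronic energy at B3LYP-D3(BJ)/def2-SVP in the gas phase.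

The standard state is the last switch here. I go back to harmonic modes and note a barrier of 23.3 kcal/mol at ωB97M-V/def2-TZVP//B3LYP-D3(BJ)/def2-SVP in the gas phase, in free energy (harmonic, 1 M), above the separated molecules. The barrier, counted from the separated molecules, rises by 10.6 kcal/mol when free energy (harmonic, 1 M) takes the place of electronic energy at B3LYP-D3(BJ)/def2-SVP in the gas phase. With the low modes treated again, I reach a barrier of 24.4 kcal/mol at ωB97M-V/def2-TZVP//B3LYP-D3(BJ)/def2-SVP in the gas phase, in free energy (low modes after Grimme, 1 M), above the separated molecules. The barrier, counted from the separated molecules, rises by 11.7 kcal/mol when free energy (low modes after Grimme, 1 M) takes the place of electronic energy at B3LYP-D3(BJ)/def2-SVP in the gas phase.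

Now I hold the geometries and change the level. Level after level on the same structures (the saddle point and the minima on both sides, from B3LYP-D3(BJ)/def2-SVP), the barrier in electronic energy above the separated molecules in the gas phase reads 11.6 kcal/mol at B3LYP-D3(BJ)/def2-SVP, 12.6 kcal/mol at M06-2X/6-31G(d), 6.4 kcal/mol at PBE0-D3(BJ)/def2-SVP, 11.9 kcal/mol at ωB97X-D/def2-TZVP and 12.7 kcal/mol at ωB97M-V/def2-TZVP. I check two shifts against the level of the geometry. Going from B3LYP-D3(BJ)/def2-SVP to PBE0-D3(BJ)/def2-SVP//B3LYP-D3(BJ)/def2-SVP, in electronic energy in the gas phase, lowers the barrier, counted from the separated molecules, by 5.2 kcal/mol. Going from B3LYP-D3(BJ)/def2-SVP to ωB97X-D/def2-TZVP//B3LYP-D3(BJ)/def2-SVP, in electronic energy in the gas phase, moves the barrier, counted from the separated molecules, by 0.3 kcal/mol: the two values count as about the same.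

Solvent comes last. I take one solvent first, under two continuum models. At B3LYP-D3(BJ)/def2-SVP, in electronic energy, a conductor-like polarizable continuum model of acetonitrile in place of the gas phase lowers the barrier, counted from the separated molecules, by 1.3 kcal/mol. At B3LYP-D3(BJ)/def2-SVP, in electronic energy, the SMD (solvation model based on density) continuum model of acetonitrile in place of the gas phase lowers the barrier, counted from the separated molecules, by 1.4 kcal/mol. Then I take a second solvent, again under two models. At B3LYP-D3(BJ)/def2-SVP, in electronic energy, a conductor-like polarizable continuum model of toluene in place of the gas phase moves the barrier, counted from the separated molecules, by 0.6 kcal/mol: the two values count as about the same. At B3LYP-D3(BJ)/def2-SVP, in electronic energy, the SMD (solvation model based on density) continuum model of toluene in place of the gas phase moves the barrier, counted from the separated molecules, by 0.3 kcal/mol: the two values count as about the same.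

Where does the step lead? The path shows a -25.4 kcal/mol reaction energy at B3LYP-D3(BJ)/def2-SVP in the gas phase, in electronic energy, between the minima at the two ends of the path. The step carries a -27.3 kcal/mol reaction energy at ωB97M-V/def2-TZVP//B3LYP-D3(BJ)/def2-SVP in the gas phase, in electronic energy, between the minima at the two ends of the path.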